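What does the step `O/[CH:8]=[CH:5]/[CH:1]=[CH2:3]>>O[C@H:8]1[CH2:3][CH:1]=[CH:5]1` do to its bonds, what barrier does it have in two kinds of calculation, and what may be carried over to a next step of its kind? A hydroxyl group sits on C8, which also bears one hydrogen and is doubly bonded to C5; along the chain, C5 and C1 bear one hydrogen each, and C3 is an unsubstituted methylene end. A carbon-carbon bond forms, a carbon-carbon single bond becomes a double bond and two carbon-carbon double bonds become single bonds: this step and the other members of its class, steps that start from one molecule, taken from a public data set and computed anew, share this pattern of bonds. The class takes in which changing bonds share an atom and leaves out all else in a structure; in size the members go up to 10 non-hydrogen atoms. The reactant `[CH2:3]=[CH:1]/[CH:5]=[CH:8]/O` is an open-chain dienol: four carbons in a row, with the double bonds C8-C5 and C1-C3 joined by the single bond C5-C1. As drawn, the C8-C5 double bond carries the hydroxyl group and the vinyl group trans to each other. The two chain ends, C8 and C3, are the atoms that join: C8-C3 forms as a new single bond. C8-C5 drops to a single bond, C1-C3 drops to a single bond, and C5-C1 rises to a double bond. At the saddle point the reacting atoms C8, C5, C1 and C3 form a ring of four atoms. The product `O[C@@H:8]1[CH:5]=[CH:1][CH2:3]1` is a cyclobutene with a hydroxyl group: its new ring of four carbons holds the double bond C5-C1 and a methylene at C3, and C8, a stereocentre as drawn, bears the hydroxyl group, one hydrogen and the ring bonds to C5 and C3. Geometries from B3LYP-D3(BJ)/def2-SVP; on them electronic energies in the gas phase, barriers from the minimum at the reactant end of the path. The barrier of this step: 38.1 kcal/mol at M06-2X/def2-TZVP; 37.0 kcal/mol at ωB97M-V/def2-TZVP; the move, -1.1 kcal/mol. Over 388 steps of the class, computed alike, that change has a median of -1.5 kcal/mol; its middle eight tenths run from -1.9 kcal/mol to -1.1 kcal/mol: this step lies at the upper edge of that span. What carries over to a next step computed alike is the barrier at M06-2X/def2-TZVP plus the class's median, with an allowance of 0.4 kcal/mol, as an estimate of the barrier at ωB97M-V/def2-TZVP: the sum lay that near in eight of ten or more of the steps counted. Taken as it is, this step's barrier at M06-2X/def2-TZVP misses the one at ωB97M-V/def2-TZVP by 1.1 kcal/mol; the sum with the median, 36.6 kcal/mol, is 0.4 kcal/mol off, within the allowance. This step is one of the 388 steps counted.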